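`C=C/[CH:4]=[CH:3]\[CH:2]=[CH:8]/[CH2:5]C1CCC1>>C=C[CH2:4]/[CH:3]=[CH:2]\[CH:8]=[CH:5]\C1CCC1`

`C=C/[CH:4]=[CH:3]\[CH:2]=[CH:8]/[CH2:5]N(C)C(C)=O>>C=C[CH2:4]/[CH:3]=[CH:2]\[CH:8]=[CH:5]\N(C)C(C)=O`

The pair shown is made of two reactions of a single class: each time, from left to right as drawn, a [1,5]-sigmatropic hydrogen shift.

The cyclobutyl member and the acetyl(methyl)amino member share one carbon chain and one set of bond changes. The left-hand side of each reaction is an open-chain triene with a vinyl group on C4. At the other end of the chain stands C5, a saturated carbon that carries H5, a second hydrogen and the varied group. The right-hand side of each is again an open-chain triene, in which C4 is a methylene carbon bearing the vinyl group and the former H5, and C5 carries one hydrogen and the varied group. The right-hand side has H5-C4, absent on the left-hand side, and H5-C5 is gone. C5-C8 and C2-C3 are double bonds on the right-hand side and single bonds on the left-hand side; C3-C4 and C8-C2 are single bonds on the right-hand side and double bonds on the left-hand side. The one group that is changed is the substituent on C5. The cyclobutyl member has a cyclobutyl ring joined to C5 through one ring carbon; the acetyl(methyl)amino member has a nitrogen joined to C5, and that nitrogen also bears a methyl group and an acetyl group. On each side of both reactions, this group sits directly on C5, an atom whose bonds change, and four bonds away from C4.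

Neither the kind of energy nor the level changes: each number is an electronic reaction energy at B3LYP-D3(BJ)/def2-SVP; the four numbers rest on the structures optimised in the gas phase; a reaction energy is, for both members, the difference between the reactant and the product, each at its lowest located minimum, left-hand side subtracted from right-hand side; lower means further towards the negative; at 1.0 kcal/mol or less apart, two reaction energies are too close to call. The cyclobutyl member has a reaction energy of 4.9 kcal/mol in the gas phase, the acetyl(methyl)amino member one of -1.2 kcal/mol: a difference of 6.1 kcal/mol, and the acetyl(methyl)amino member lies lower. In a conductor-like polarizable continuum model of acetonitrile the reaction energy of the cyclobutyl member is 5.0 kcal/mol and that of the acetyl(methyl)amino member -0.8 kcal/mol, so that the acetyl(methyl)amino member lies 5.8 kcal/mol lower. Run the acetyl(methyl)amino member's reaction forwards and the cyclobutyl member's backwards, on paper: the energy of that exchange is the acetyl(methyl)amino member's reaction energy less the cyclobutyl member's. From the gas phase to the conductor-like model of acetonitrile, +0.1 kcal/mol is the shift of the cyclobutyl member's reaction energy and +0.4 kcal/mol that of the acetyl(methyl)amino member's; that takes the difference from -6.1 kcal/mol to -5.8 kcal/mol: a change of 0.3 kcal/mol. The count for this class covers 206 pairs built from 137 reactions: a reaction energy shifts by 0.3 kcal/mol in the median, a difference by 0.3 kcal/mol (sizes only); eight in ten differences change by 0.8 kcal/mol at most; a lower member can be named in the gas phase in 120 pairs: in the conductor-like model of acetonitrile the same member is lower in 91, the other in none, and the call is too close in 29; this pair was itself counted for the class. For one more pair from the class, the difference in the gas phase is kept as the estimate in the conductor-like model of acetonitrile, with 0.8 kcal/mol either way covering eight cases out of ten; the ranking is kept in 91 of 120 ranked pairs; for a single reaction energy the median shift, 0.3 kcal/mol, is not above the 0.3 kcal/mol by which a difference changes; the 0.8 kcal/mol reflects how the differences scatter, not how accurate the continuum model is. Carried over unchanged, this pair's difference would be off by 0.3 kcal/mol, within the 0.8 kcal/mol allowed; in the gas phase as in the conductor-like model of acetonitrile, the lower reaction energy belongs to the acetyl(methyl)amino member.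

How often such an estimate holds was counted on some computed cases of the class; for further cases it may hold less often.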